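Take the reaction as drawn, and look with me at which groups sit on or next to its reacting atoms: `CC(C)/[CH:3]=[S+:5]/[O-:9].Fc1cccc([CH:7]=[CH2:6])c1>>CC(C)[C@@H:3]1[S:5][O:9][CH2:6][C@H:7]1c1cccc(F)c1`. The step drawn here, read from left to right, is a 1,3-dipolar cycloaddition of a sulfine (a thiocarbonyl oxide) to an alkene. What do you see on the left? The sulfine has a carbon, C3, that carries one hydrogen and an isopropyl group and is double-bonded to S5. S5 has a formal positive charge and carries O9, which has a formal negative charge, so the three atoms C3, S5 and O9 make up the dipole. Its partner is a styrene with a fluorine on the ring, meta to the alkene. What sits on that alkene? C7 carries one hydrogen and the fluorophenyl ring; C6 is the methylene end, with two hydrogens and no other group.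

Which bonds change? The two molecules join at both ends of the dipole. At the carbon end, the C3-C7 bond forms. At the oxygen end, the O9-C6 bond forms. The C3-S5 bond drops to a single bond, and the C7-C6 bond drops to a single bond. And the transition state? It is exo, and its reacting atoms form a ring of five atoms.

What do you have on the right? A ring of five atoms, closed by the two new bonds, with S5 and O9 side by side in it and no formal charges left. C3 keeps the isopropyl group and C7 the fluorophenyl ring, and both are drawn as defined stereocentres.

Barriers from the separated molecules, in electronic energy, in the gas phase, on geometries optimised at B3LYP-D3(BJ)/def2-SVP. 7.4 kcal/mol at B3LYP-D3(BJ)/def2-SVP, 18.7 kcal/mol at ωB97M-V/def2-TZVP: this step's barrier moves by +11.3 kcal/mol between the two. The 423 steps of its class computed alike show +11.7 kcal/mol in the median for that change, eight of ten between +10.7 kcal/mol and +12.6 kcal/mol: this step lies inside that span. What to allow for on a next step of this class computed alike: 1.0 kcal/mol around the barrier at B3LYP-D3(BJ)/def2-SVP with the class's median added, as in eight of ten or more of these steps. Tried on this step: 19.1 kcal/mol expected, 18.7 kcal/mol found at ωB97M-V/def2-TZVP: off by 0.4 kcal/mol, inside the allowance.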